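`CO[B:8](OC)[C@H:2]1[CH:3]=[CH:9][CH:4]=[C:5]1c1ccncc1>>CO[B:8](OC)[C:5]1(c2ccncc2)[CH:2]=[CH:3][CH:9]=[CH:4]1`

`CO[B:8](OC)[C@@H:2]1[CH:3]=[CH:9][CH:4]=[C:5]1Br>>CO[B:8](OC)[C:5]1(Br)[CH:2]=[CH:3][CH:9]=[CH:4]1`

The two reactions shown share their class: either one, taken from left to right as drawn, is a [1,5]-sigmatropic shift of a boryl group around a cyclopentadiene ring.

The 4-pyridyl member and the bromo member share their frame: a five-membered carbon ring with the atoms C2, C3, C9, C4 and C5 in that sequence, and a boron atom B8 that carries two methoxy groups. On the left-hand side of each reaction, B8 is attached to C2, a ring carbon that also holds a hydrogen. On the right-hand side, B8 is attached to C5. The bonds change alike in both members: B8-C5 forms and B8-C2 breaks. Within the ring, C2-C3 rises to a double bond and C4-C9 rises to a double bond; C5-C4 drops to a single bond and C9-C3 drops to a single bond. The one group that differs between the members stands on C5: a pyridine ring joined through its carbon para to the nitrogen in the 4-pyridyl member, a bromine atom in the bromo member. On the left-hand side, that group sits directly on an atom whose bonds change, the ring carbon bonded to C2 at which the new bond to B8 forms. On the right-hand side, it shares C5 with B8, and C5 has four single bonds: to C2, to C4, to B8 and to the group.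

Both reaction energies are defined alike: the difference between the reactant and the product, each at its lowest located minimum, with the left-hand side subtracted; which member has the lower, that is the more negative, reaction energy is said only for differences above 1.0 kcal/mol; the reaction energies compared are electronic ones, for the gas phase; the same structures, those optimised at B3LYP-D3(BJ)/def2-SVP, are used at both levels. Taken at B3LYP-D3(BJ)/def2-SVP, the reaction energy is 11.2 kcal/mol in the 4-pyridyl member's case and 1.8 kcal/mol in the bromo member's, so that the bromo member lies 9.4 kcal/mol lower. At B3LYP-D3(BJ)/def2-TZVP the 4-pyridyl member shows a reaction energy of 10.6 kcal/mol, the bromo member one of 1.4 kcal/mol; the difference comes to 9.2 kcal/mol, and the lower value belongs to the bromo member. On paper, the bromo member's reaction forwards and the 4-pyridyl member's backwards add up to an exchange, whose energy is the bromo member's reaction energy less the 4-pyridyl member's. The step from B3LYP-D3(BJ)/def2-SVP to B3LYP-D3(BJ)/def2-TZVP changes the reaction energy of the 4-pyridyl member by -0.6 kcal/mol and that of the bromo member by -0.4 kcal/mol; the difference reads -9.4 kcal/mol at B3LYP-D3(BJ)/def2-SVP and -9.2 kcal/mol at B3LYP-D3(BJ)/def2-TZVP and so changes by 0.2 kcal/mol. The count for this class covers 71 pairs built from 53 reactions: signs aside, the median is 0.3 kcal/mol for a reaction energy's shift and 0.2 kcal/mol for a difference's change, and 0.6 kcal/mol bounds the change in eight pairs out of ten; ranking is possible at B3LYP-D3(BJ)/def2-SVP for 49 pairs: at B3LYP-D3(BJ)/def2-TZVP the ranking comes out the same in 46, opposite in none, too close to call in 3; this pair is part of that count. For one more pair from the class, the difference at B3LYP-D3(BJ)/def2-TZVP can be put equal to the one at B3LYP-D3(BJ)/def2-SVP, a rule that is off by 0.6 kcal/mol or less eight times out of ten; the ranking is kept in 46 of 49 ranked pairs; for a single reaction energy the median shift is 0.3 kcal/mol, above the difference's 0.2 kcal/mol yet under two times that; the accuracy of either level is not what these counts test. Carried over unchanged, this pair's difference would be off by 0.2 kcal/mol, within the 0.6 kcal/mol allowed; the ranking is the same both times: the bromo member lies lower at B3LYP-D3(BJ)/def2-SVP and at B3LYP-D3(BJ)/def2-TZVP.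

How often such an estimate holds was counted on some computed cases of the class; for further cases it may hold less often.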